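In `FC(F)(F)[C:2]([CH:7]=[CH2:9])=[CH2:6]` the trifluoromethyl group sits on C2, an inner carbon of the four-carbon chain that runs from C6 through C2 and C7 to C9; both ends, C6 and C9, are methylene carbons. In `CO/[CH:5]=[CH:3]/[N+](=O)[O-]` the double bond C5-C3 carries a methoxy group on C5 and a nitro group on C3, placed trans across it. The product `CO[C@@H:5]1[CH2:9][CH:7]=[C:2](C(F)(F)F)[CH2:6][C@H:3]1[N+](=O)[O-]` is a six-membered carbocycle. Reading reactants against product, two bonds form: C9-C5 joins the unsubstituted methylene end to the methoxy-bearing carbon, and C6-C3 joins the methylene end next to the trifluoromethyl-bearing carbon to the nitro-bearing carbon. Inside the chain, C9-C7 drops to a single bond, C2-C6 drops to a single bond, and C7-C2 rises to a double bond. The bond C5-C3 drops to a single bond and becomes part of the new carbocycle, with the methoxy and nitro groups on neighbouring stereocentres. At the saddle point the reacting atoms form a ring of six atoms, and its shape is exo. The saddle point and the minima on both sides were optimised at B3LYP-D3(BJ)/def2-SVP; every other level named below is a single point on those structures.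

How high is the barrier of this step, and how does the number depend on the level that is named with it? A convention comes before any energy: what follows is electronic energy at B3LYP-D3(BJ)/def2-SVP in the gas phase wherever nothing else is named, with each barrier counted from the separated molecules. The dispersion term of the geometry's own level is treated separately: at B3LYP-D3(BJ)/def2-SVP, in electronic energy, the D3(BJ) dispersion term lowers the barrier, counted from the separated molecules, by 10.6 kcal/mol. Two levels with another functional remain, taken by basis set. For the one, going from B3LYP-D3(BJ)/def2-SVP to ωB97X-D/6-311+G(d,p)//B3LYP-D3(BJ)/def2-SVP, in electronic energy in the gas phase, raises the barrier, counted from the separated molecules, by 6.8 kcal/mol. For the other, going from B3LYP-D3(BJ)/def2-SVP to ωB97X-D/def2-TZVP//B3LYP-D3(BJ)/def2-SVP, in electronic energy in the gas phase, raises the barrier, counted from the separated molecules, by 9.1 kcal/mol.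

The barriers themselves come next. In the calculation, keeping the structures of the saddle point and of the minima on both sides as B3LYP-D3(BJ)/def2-SVP gave them, the barrier in electronic energy above the separated molecules in the gas phase is 12.9 kcal/mol at B3LYP-D3(BJ)/def2-SVP, 23.5 kcal/mol at B3LYP/def2-SVP, 19.8 kcal/mol at ωB97X-D/6-311+G(d,p) and 22.0 kcal/mol at ωB97X-D/def2-TZVP.

What does the ring closure release? The geometry's own level yields a reaction energy of -45.4 kcal/mol in electronic energy between the separate, relaxed molecules of the two sides at B3LYP-D3(BJ)/def2-SVP in the gas phase. With the dispersion term left out, the computed value is a reaction energy of -37.8 kcal/mol in electronic energy between the separate, relaxed molecules of the two sides at B3LYP/def2-SVP//B3LYP-D3(BJ)/def2-SVP in the gas phase. The single points on the same structures provide a reaction energy of -48.8 kcal/mol in electronic energy between the separate, relaxed molecules of the two sides at ωB97X-D/6-311+G(d,p)//B3LYP-D3(BJ)/def2-SVP in the gas phase. The remaining level has a reaction energy of -46.0 kcal/mol in electronic energy between the separate, relaxed molecules of the two sides at ωB97X-D/def2-TZVP//B3LYP-D3(BJ)/def2-SVP in the gas phase.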